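`CC/[CH:6]=[N+:4](\C)[CH2-:5].C[C:1](CC#N)=[CH2:3]`

Five atoms make up the ring in which the bonds change: C6, N4 and C5 come from one partner, C3 and C1 from the other. The reaction as drawn is `CC/[CH:6]=[N+:4](\C)[CH2-:5].C[C:1](CC#N)=[CH2:3]>>CC[C@H:6]1[N:4](C)[CH2:5][CH2:3][C@@:1]1(C)CC#N`. The step drawn here, read from left to right, is a 1,3-dipolar cycloaddition of an azomethine ylide to an alkene.

In the azomethine ylide `CC/[CH:6]=[N+:4](\C)[CH2-:5]`, N4 carries a methyl group and a formal positive charge. It is joined by a double bond to C6, which bears an ethyl group and one hydrogen, and by a single bond to C5, a methylene carbon with a formal negative charge. In the alkene `C[C:1](CC#N)=[CH2:3]`, C3 is the terminal methylene carbon of the double bond. C1, the other carbon of that double bond, carries a methyl group and a methylene group that leads on to the cyano group.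

Reading across the arrow to `CC[C@H:6]1[N:4](C)[CH2:5][CH2:3][C@@:1]1(C)CC#N`, two bonds form, C6-C1 and C5-C3, and a saturated ring of five atoms containing N4 closes. C6-N4 drops to a single bond. C1-C3 drops to a single bond as well. The formal charges on N4 and C5 are gone in the drawn product, where C6 and C1 are both stereocentres. The transition state is the exo one, with the methyl group on C1 as the reference group.

To follow the path, two conventions are needed. What follows is electronic energy at B3LYP-D3(BJ)/def2-SVP in the gas phase, with each barrier counted from the complex of the two partners, wherever nothing else is named. Here by bond order is meant the Wiberg bond order in the IAO basis, by charge the IAO charge.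

The atoms to look at are the pairs that must join, C6 with C1 and C5 with C3. Once 1% of the stretch of the path in which the bonds change lies behind, the electronic energy at B3LYP-D3(BJ)/def2-SVP in the gas phase has come to 0.6 kcal/mol above the complex of the two partners; C6-C1 measures 2.85 Å (bond order 0.08), C5-C3 measures 2.77 Å (0.11).

How high does the path climb above the complex of the two partners? The calculation gives a barrier of 1.7 kcal/mol in electronic energy above the complex of the two partners at B3LYP-D3(BJ)/def2-SVP in the gas phase. Beside it stands a barrier of 3.1 kcal/mol in electronic energy above the complex of the two partners at ωB97M-V/def2-TZVP//B3LYP-D3(BJ)/def2-SVP in the gas phase.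

Where along the stretch in which the bonds change does that transition state stand? 26% of the stretch of the path in which the bonds change lies before the transition state.

How far have the two forming bonds come there? At the transition state the two forming bonds stand, on average, at 19% of their change in bond order; under 40% counts as early and over 60% as late, so it is early; the per cent of the stretch measures something else, the place on the way. The path runs in one stage.

Then the same pairs, C6 with C1 and C5 with C3, come back into view. Once 97% of the stretch of the path in which the bonds change lies behind, the electronic energy at B3LYP-D3(BJ)/def2-SVP in the gas phase has come to 44.1 kcal/mol below the complex of the two partners; C6-C1 measures 1.84 Å (bond order 0.84), C5-C3 measures 1.57 Å (0.97).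

From the point at 97% of that stretch the energy has 12.3 kcal/mol yet to fall to the minimum at the product end of the path. The step as a whole has a reaction energy of -56.4 kcal/mol in electronic energy between the minima at the two ends of the path at B3LYP-D3(BJ)/def2-SVP in the gas phase. B3LYP-D3(BJ)/def2-SVP puts this step's reaction energy too high: on the same geometries ωB97M-V/def2-TZVP gives -64.7 kcal/mol.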